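What sits on the reacting atoms? In `COc1cccc(/[CH:3]=[N+:7](/C)[O-:5])c1` C3 carries one hydrogen and an aryl ring with a methoxy group in the meta position. C3 is double-bonded to N7, which bears a methyl group, a formal positive charge and O5 with its formal negative charge. In `[CH:6]#[C:9]CF` the terminal carbon C6 carries one hydrogen, and C9 carries the fluoromethyl group. The reaction as drawn is `COc1cccc(/[CH:3]=[N+:7](/C)[O-:5])c1.FC[C:9]#[CH:6]>>COc1cccc([C@H:3]2[N:7](C)[O:5][C:9](CF)=[CH:6]2)c1`. The step drawn here, read from left to right, is a 1,3-dipolar cycloaddition of a nitrone to an alkyne.

What must change? C3-C6 and O5-C9 are new bonds, C3-N7 drops to a single bond, and the triple bond C6-C9 ends as a double bond. The drawn product has a ring of five atoms.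

What can be said of the energy with structures alone? From the structures one would expect the aryl ring on C3 to lose part of its conjugation on the way to the product. That loss should raise the barrier slightly and trim the energy released. The forecaster reasoned that the fluoromethyl group would make the alkyne a somewhat better acceptor and the step a little faster. Two sigma bonds formed at the cost of two pi bonds should make the step strongly downhill.

What has to be fixed before a number means anything? Here energies are given in electronic energy at ωB97M-V/def2-TZVP//B3LYP-D3(BJ)/def2-SVP in the gas phase and a barrier is counted from the separated molecules, unless something else is named. How high, then, is the saddle point? The calculation arrives at a 12.5 kcal/mol barrier in electronic energy above the separated molecules at ωB97M-V/def2-TZVP//B3LYP-D3(BJ)/def2-SVP in the gas phase. The blind forecast of 18.0 kcal/mol for the barrier in electronic energy above the separated molecules at ωB97M-V/def2-TZVP//B3LYP-D3(BJ)/def2-SVP in the gas phase lies 5.5 kcal/mol over the calculated value.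

From where else can the count begin? The two partners form a complex at the reactant end of the path, and from that complex the step faces an 18.8 kcal/mol barrier in electronic energy above the complex of the two partners at ωB97M-V/def2-TZVP//B3LYP-D3(BJ)/def2-SVP in the gas phase. How far apart do the two zeros lie at the level of the geometries? Counted from the complex of the two partners the barrier in electronic energy at B3LYP-D3(BJ)/def2-SVP in the gas phase is 8.3 kcal/mol higher than counted from the separated molecules. Keep basis-set superposition in mind: with a double-zeta basis, partners that sit close use each other's basis functions, so the complex and the saddle point both come out a few kcal/mol too low relative to the separated molecules.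

What does the choice of level do to the same geometries? On the geometries optimised at B3LYP-D3(BJ)/def2-SVP, the saddle point's and those of the minima on both sides, the barrier in electronic energy above the separated molecules in the gas phase comes to 8.4 kcal/mol at B3LYP-D3(BJ)/def2-SVP, 6.8 kcal/mol at PBE0-D3(BJ)/def2-SVP, 10.4 kcal/mol at ωB97X-D/def2-SVP, 15.3 kcal/mol at ωB97X-D/def2-TZVP and 12.5 kcal/mol at ωB97M-V/def2-TZVP. Each deserves a check against the level of the geometries. Take the first: from B3LYP-D3(BJ)/def2-SVP to PBE0-D3(BJ)/def2-SVP//B3LYP-D3(BJ)/def2-SVP the barrier, counted from the separated molecules, falls by 1.6 kcal/mol; both barriers are in electronic energy in the gas phase. Next, from B3LYP-D3(BJ)/def2-SVP to ωB97X-D/def2-SVP//B3LYP-D3(BJ)/def2-SVP the barrier, counted from the separated molecules, rises by 2.0 kcal/mol; both barriers are in electronic energy in the gas phase. Then, from B3LYP-D3(BJ)/def2-SVP to ωB97X-D/def2-TZVP//B3LYP-D3(BJ)/def2-SVP the barrier, counted from the separated molecules, rises by 6.9 kcal/mol; both barriers are in electronic energy in the gas phase.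

Where does the step lead? The step has a reaction energy that comes to -48.2 kcal/mol in electronic energy between the separate, relaxed molecules of the two sides at ωB97M-V/def2-TZVP//B3LYP-D3(BJ)/def2-SVP in the gas phase. The blind forecast of -37.0 kcal/mol for the reaction energy in electronic energy between the separate, relaxed molecules of the two sides at ωB97M-V/def2-TZVP//B3LYP-D3(BJ)/def2-SVP in the gas phase lies 11.2 kcal/mol over the calculated value. Its path has a reaction energy that comes to -41.8 kcal/mol in electronic energy between the minima at the two ends of the path at ωB97M-V/def2-TZVP//B3LYP-D3(BJ)/def2-SVP in the gas phase. The same path also has a reaction energy that comes to -36.9 kcal/mol in electronic energy between the minima at the two ends of the path at B3LYP-D3(BJ)/def2-SVP in the gas phase.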